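What could the forecaster see, and what was hidden from it? It saw the drawn structures, the list of bonds that change, and the method; it saw no number. The reactant is `C[C:2](=O)[C:4](C)(N)[CH:9]=[C:7]=N` and the product is `[H]/N=[C:7]([C:2](C)=O)\[CH:9]=[C:4](\C)N`. In the reactant the acetyl carbon C2 is bonded to C4, which also bears a methyl group and an amino group. In the product C2 is bonded to C7, the carbon that carries the imine nitrogen. C2-C4 breaks and C2-C7 forms. Between these two sits C9, so the reacting atoms C2, C4, C9 and C7 make a ring of four at the saddle point.

What did the forecaster make of this? The forecaster pictured a single transition state in which C2 would bridge C4 and C7. It reasoned that the amino group should steady positive character growing on C4 as the old bond stretches. It thought that C7 would be an inviting site for the acyl group. The forecaster argued that a bridging arrangement and the loss of a full bond between two carbons should still cost energy, and it expected the two helpers to bring that cost down to its guessed barrier. The forecaster judged that both partial bonds should be developed at the saddle point, with the new one expected a little longer than the old one, and it concluded that the transition state would be central.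

What has to be known before anything else? The geometry at the saddle point, where the calculation gives 2.09 Å for C2-C7 and 2.12 Å for C2-C4 at the transition state. A length alone does not say how much bond is there, and a convention is needed: the bond orders are of Wiberg's kind, in the IAO basis and the charges are IAO charges, at B3LYP-D3(BJ)/def2-SVP on the data set's geometries. With that in hand the calculation gives a C2-C7 bond order of 0.32 at the transition state and a C2-C4 bond order of 0.31. On how far each has come: C2-C7 has made 34% of its change in bond order, and C2-C4 has made 66% of its change in bond order. On the pair: on average the two forming and breaking bonds stand at 50% of their change in bond order. The two bonds inside the three-carbon span show a C4-C9 bond order of 1.18 and a C7-C9 bond order of 1.22.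

How high does the saddle point stand? The question needs a convention for energies: barriers are counted from the reactant as the data set optimised it on its own; unless something else is named they are given in electronic energy, in the gas phase, at B3LYP-D3/TZVP. The energies are the RGD1 data set's own, at B3LYP-D3/TZVP; the set assigned the saddle point to this reaction with a trained classifier and reports no path followed from it at a DFT level; bond orders and charges are ours, at B3LYP-D3(BJ)/def2-SVP on the data set's geometries. The calculation then gives a 65.0 kcal/mol barrier in electronic energy at B3LYP-D3/TZVP in the gas phase (above the reactant as the data set optimised it on its own). How do the two sides compare? The calculation gives a reaction energy of -20.1 kcal/mol in electronic energy at B3LYP-D3/TZVP in the gas phase (between the molecules of the two sides, each as the data set optimised it on its own). For the way back it gives a reverse barrier in electronic energy at B3LYP-D3/TZVP in the gas phase (above the product as the data set optimised it on its own) that comes to 85.1 kcal/mol.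

Now item by item. On the new bond: the blind forecast of 2.20 Å for C2-C7 at the transition state is 0.11 Å longer than the calculated value and counts as a hit. On the old bond: the forecast of 2.15 Å for C2-C4 is 0.03 Å longer than the calculated value and counts as a hit. On the position of the saddle point: the blind forecast that the transition state would be central holds: the transition state is central. On the height: the blind forecast of 30.0 kcal/mol for the barrier in electronic energy at B3LYP-D3/TZVP in the gas phase (above the reactant as the data set optimised it on its own) lies 35.0 kcal/mol under the calculated value.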